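Start with what is drawn. The reactant `C/[CH:2]=[CH:10]/[CH2:12][O:7][c:6]1[cH:9][cH:3][c:13](Br)[cH:4][cH:8]1` is an aryl ether: O7 sits on ring carbon C6 and carries the methylene C12, which leads on through the double bond between C10 and C2 to a methyl group on C2. Next to C6 in the ring stands C9, which bears only a hydrogen. The bromine is on C13, across the ring from C6. In the product `[CH2:12]=[CH:10][C@H:2](C)[C@H:9]1[CH:3]=[C:13](Br)[CH:4]=[CH:8][C:6]1=[O:7]`, C2 is attached to C9 and C6 has become a carbonyl carbon. Along the way C9-C2 forms and O7-C12 breaks. C6-O7 rises to a double bond, and so does C12-C10, while C10-C2 drops to a single bond. The transition state has the chair shape.

How high should the climb be? The forecaster reasoned that the ring must give up its special stability at the saddle point while only part of the new carbon-carbon bond and of the carbonyl would be paid back. It thought that the methyl group on C2 should push the barrier up slightly, and that the distant bromine would be close to a spectator. For the reaction energy, the forecaster argued that a strong carbonyl and the conjugated dienone would compensate in part for the broken ring system, so that the product should lie somewhat above the ether.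

Now the numbers, and first their convention: energies are given in electronic energy at ωB97M-V/def2-TZVP//B3LYP-D3(BJ)/def2-SVP in the gas phase, unless something else is named, and a barrier is counted from the reactant at its lowest located minimum. For this rearrangement the calculation finds a barrier in electronic energy above the reactant at its lowest located minimum at ωB97M-V/def2-TZVP//B3LYP-D3(BJ)/def2-SVP in the gas phase that comes to 40.1 kcal/mol. On the height of the climb, the blind forecast of 33.0 kcal/mol for the barrier in electronic energy above the reactant at its lowest located minimum at ωB97M-V/def2-TZVP//B3LYP-D3(BJ)/def2-SVP in the gas phase lies 7.1 kcal/mol under the calculated value. The dienone side comes out with an 11.7 kcal/mol reaction energy in electronic energy between the separate, relaxed molecules of the two sides at ωB97M-V/def2-TZVP//B3LYP-D3(BJ)/def2-SVP in the gas phase. The blind forecast of 4.0 kcal/mol for the reaction energy in electronic energy between the separate, relaxed molecules of the two sides at ωB97M-V/def2-TZVP//B3LYP-D3(BJ)/def2-SVP in the gas phase lies 7.7 kcal/mol under the calculated value.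

That same saddle point can be quoted in other kinds of energy. With the zero-point term, going from electronic energy to electronic energy with zero-point energy at B3LYP-D3(BJ)/def2-SVP in the gas phase lowers the barrier, counted from the reactant at its lowest located minimum, by 1.7 kcal/mol. Going from electronic energy to enthalpy at B3LYP-D3(BJ)/def2-SVP in the gas phase lowers the barrier, counted from the reactant at its lowest located minimum, by 2.0 kcal/mol. The free energy of activation is the difference in free energy between the transition state and the starting point, the quantity that enters a rate expression. Here the optimised structures and their frequencies lead to a barrier in free energy (harmonic, 1 atm) above the reactant at its lowest located minimum at ωB97M-V/def2-TZVP//B3LYP-D3(BJ)/def2-SVP in the gas phase that comes to 39.7 kcal/mol. With the soft vibrations handled differently, the result is a barrier in free energy (low modes after Grimme, 1 atm) above the reactant at its lowest located minimum at ωB97M-V/def2-TZVP//B3LYP-D3(BJ)/def2-SVP in the gas phase that comes to 39.2 kcal/mol. Changing the standard state leaves a barrier in free energy (low modes after Grimme, 1 M) above the reactant at its lowest located minimum at ωB97M-V/def2-TZVP//B3LYP-D3(BJ)/def2-SVP in the gas phase that comes to 39.2 kcal/mol.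

There remains the starting point of the count. Following the path back from the saddle point to its reactant end yields a barrier in electronic energy above the minimum at the reactant end of the path at ωB97M-V/def2-TZVP//B3LYP-D3(BJ)/def2-SVP in the gas phase that comes to 40.1 kcal/mol.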